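Bonds to make and break in `CCC[C:5]1=[C:4](C)[CH2:11][CH:9]=[CH:8][CH2:6]1>>CCC[c:5]1[c:4](C)[cH:11][cH:9][cH:8][cH:6]1.[H][H]`: H11-H6 is new, C11-H11 and C6-H6 are gone. The step drawn here, read from left to right, is a loss of dihydrogen from a cyclohexa-1,4-diene to an arene. The reactant is a six-membered carbon ring with two ring double bonds, a propyl group and a methyl group. The propyl group stands on C5 and the methyl group on C4, the two ends of the double bond C4-C5. The other double bond is C8-C9, and each of its carbons carries one hydrogen. C11 and C6 are the ring methylene carbons, opposite each other across the ring: C11 lies between C4 and C9, C6 between C5 and C8. Each gives up one hydrogen, H11 from C11 and H6 from C6, and keeps the other. On the product side stand dihydrogen and the arene `CCC[c:5]1[cH:6][cH:8][cH:9][cH:11][c:4]1C`, a benzene ring with its methyl and propyl groups on neighbouring carbons. C11-C4, C11-C9, C5-C6 and C6-C8, single bonds in the reactant, gain double-bond character in that benzene ring. C4-C5 and C8-C9, drawn double in the reactant, are benzene ring bonds in the product. A reaction energy is the difference between the separate, relaxed molecules of the two sides; the geometries come from B3LYP-D3(BJ)/def2-SVP and stay the same at both levels; all energies are electronic energies in the gas phase. This step's reaction energy is -1.6 kcal/mol at B3LYP-D3(BJ)/def2-SVP and -3.7 kcal/mol at B3LYP-D3(BJ)/def2-TZVP; the shift is -2.1 kcal/mol. For this class (117 counted steps), the median shift is -1.9 kcal/mol, with eight of ten between -2.1 kcal/mol and -1.6 kcal/mol; among those counted, this step lies at the lower end of that span. With a further step of this class in hand, take 1.9 kcal/mol off its reaction energy at B3LYP-D3(BJ)/def2-SVP to estimate the one at B3LYP-D3(BJ)/def2-TZVP; the margin is 0.3 kcal/mol, as far as that span reaches from the median; the margin is on the shift between the two levels alone, not on how accurate either level is. Applied to this step, the rule turns -1.6 kcal/mol into -3.5 kcal/mol (less 1.9 kcal/mol); the calculation at B3LYP-D3(BJ)/def2-TZVP has -3.7 kcal/mol; the difference, 0.2 kcal/mol, is inside the margin.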